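`C[C:3]#[N+:7][CH2-:1].COC[C:2](C)=[CH2:9]`

Let us start with what stands on the board. On the left we have a linear chain: C3 carries a methyl group and is triple-bonded to N7, which bears a positive formal charge, and N7 is bonded to C1, a methylene end with a negative formal charge. The other molecule has a double bond between C2 and C9; C2 carries a methyl group and a methoxymethyl group, while C9 is a bare methylene end. We write the step out in full: `C[C:3]#[N+:7][CH2-:1].COC[C:2](C)=[CH2:9]>>COC[C@@:2]1(C)[CH2:1][N:7]=[C:3](C)[CH2:9]1`. Two bonds form, C3-C9 and C1-C2. The product is a five-membered ring. In that ring N7 is double-bonded to C3, and C2 keeps both of its substituents.

The step drawn here, read from left to right, is a 1,3-dipolar cycloaddition of a nitrile ylide to an alkene.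

What should we look for from the structures alone? The forecaster judged the nitrile ylide to be among the most reactive dipoles. The forecaster reasoned that the negative charge on C1 is only weakly stabilized and that the dipole lies high in energy relative to its cyclic products. It reasoned that the frontier orbitals of the dipole lie close to those of a simple alkene. The addition should therefore be easy. The forecaster thought the methoxymethyl group would raise the barrier slightly above that of a bare alkene. For the overall energy, the forecaster reasoned that the alkene pi bond and part of the triple bond would be traded for two strong carbon-carbon sigma bonds. It expected the charge separation of the ylide to be quenched as well. That should make the step strongly downhill.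

So how high is the barrier? We fix our terms now: unless something else is named, an energy here is an electronic energy at ωB97M-V/def2-TZVP on geometries from B3LYP-D3(BJ)/def2-SVP in the gas phase and a barrier is counted from the separated molecules. The calculation gives an 8.1 kcal/mol barrier in electronic energy above the separated molecules at ωB97M-V/def2-TZVP//B3LYP-D3(BJ)/def2-SVP in the gas phase. The blind forecast of 9.0 kcal/mol for the barrier in electronic energy above the separated molecules at ωB97M-V/def2-TZVP//B3LYP-D3(BJ)/def2-SVP in the gas phase was 0.9 kcal/mol too high, which counts as a hit.

Now we walk through the kinds of energy at this same saddle point. With zero-point energy we have a 9.0 kcal/mol barrier in electronic energy with zero-point energy above the separated molecules at ωB97M-V/def2-TZVP//B3LYP-D3(BJ)/def2-SVP in the gas phase. The enthalpy of activation is the enthalpy difference between the saddle point and the separated molecules: the electronic energy corrected for zero-point and thermal motion and for the pressure-volume term. On that scale we read an 8.6 kcal/mol barrier in enthalpy above the separated molecules at ωB97M-V/def2-TZVP//B3LYP-D3(BJ)/def2-SVP in the gas phase.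

Free energy is the next kind, and here we write down a 21.1 kcal/mol barrier in free energy (harmonic, 1 atm) above the separated molecules at ωB97M-V/def2-TZVP//B3LYP-D3(BJ)/def2-SVP in the gas phase. Going from electronic energy to free energy (harmonic, 1 atm) at B3LYP-D3(BJ)/def2-SVP in the gas phase raises the barrier, counted from the separated molecules, by 13.0 kcal/mol. Treating the low modes after Grimme, we arrive at a 21.7 kcal/mol barrier in free energy (low modes after Grimme, 1 atm) above the separated molecules at ωB97M-V/def2-TZVP//B3LYP-D3(BJ)/def2-SVP in the gas phase. The other standard state, with harmonic modes, brings us to a 19.2 kcal/mol barrier in free energy (harmonic, 1 M) above the separated molecules at ωB97M-V/def2-TZVP//B3LYP-D3(BJ)/def2-SVP in the gas phase. The Grimme treatment in that same standard state gives a 19.8 kcal/mol barrier in free energy (low modes after Grimme, 1 M) above the separated molecules at ωB97M-V/def2-TZVP//B3LYP-D3(BJ)/def2-SVP in the gas phase.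

Where does the step lead? We note a reaction energy of -65.1 kcal/mol in electronic energy between the minima at the two ends of the path at B3LYP-D3(BJ)/def2-SVP in the gas phase. The larger basis gives a reaction energy of -72.9 kcal/mol in electronic energy between the minima at the two ends of the path at ωB97M-V/def2-TZVP//B3LYP-D3(BJ)/def2-SVP in the gas phase. The separated species show a reaction energy of -78.5 kcal/mol in electronic energy between the separate, relaxed molecules of the two sides at ωB97M-V/def2-TZVP//B3LYP-D3(BJ)/def2-SVP in the gas phase. On the energy of the whole step, the blind forecast of -57.0 kcal/mol for the reaction energy in electronic energy between the separate, relaxed molecules of the two sides at ωB97M-V/def2-TZVP//B3LYP-D3(BJ)/def2-SVP in the gas phase was 21.5 kcal/mol too high.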